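`Br[c:9]1[cH:5][cH:6]o[cH:3]1.N#C/[CH:1]=[CH:4]/C(F)(F)F`

What does exchanging the trifluoromethyl group on C4 for a methoxy group do to the barrier and the transition state of this cycloaddition of a bromofuran? The trifluoromethyl member is `Br[c:9]1[cH:5][cH:6]o[cH:3]1.N#C/[CH:1]=[CH:4]/C(F)(F)F>>N#C[C@@H:1]1[C@H:6]2O[C@H:3]([C:9](Br)=[CH:5]2)[C@H:4]1C(F)(F)F`, and the methoxy member is `Br[c:9]1[cH:5][cH:6]o[cH:3]1.CO/[CH:4]=[CH:1]/C#N>>CO[C@@H:4]1[C@@H:3]2O[C@@H:6]([CH:5]=[C:9]2Br)[C@H:1]1C#N`. The furan ring is the same in both, and both alkenes carry a cyano group on C1. Two bonds form, C6-C1 and C3-C4. The varied group sits on C4, an atom that gains a bond, and C1 at the other end of the alkene gains the other one. In the furan ring, C5-C9 rises to a double bond, while C6-C5 and C9-C3 each drop to a single bond; C1-C4 also drops to a single bond.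

How high is the barrier in each member? How far has C3-C4, the bond at the varied carbon, come at the transition state, and how far has C6-C1 come? What charge sits on C4 and on C1?

Now the barriers. The level is ωB97M-V/def2-TZVP//B3LYP-D3(BJ)/def2-SVP in the gas phase and the energies are given in electronic energy, unless something else is named; a barrier is counted from the separated molecules. Going from the trifluoromethyl member to the methoxy member raises the barrier in electronic energy above the separated molecules at ωB97M-V/def2-TZVP//B3LYP-D3(BJ)/def2-SVP in the gas phase by 11.6 kcal/mol, from 14.8 kcal/mol to 26.4 kcal/mol.

In each transition state the reacting atoms form a ring of six atoms, endo in both members. Bond orders are Wiberg bond orders in the IAO basis and charges are IAO charges, at B3LYP-D3(BJ)/def2-SVP. The transition state is central in both members. The bond at the varied carbon comes up now: the share of its change in bond order that C3-C4 has made at the transition state of the trifluoromethyl member, 53%, is smaller than that at the transition state of the methoxy member, 59%. Set against the other new bond, at the transition state of the methoxy member, C3-C4 is further along than C6-C1. The remaining new bond and the furan carbons C6 and C3 come next: the two members are about the same in the share of its change in bond order that C6-C1 has made, the charge on C6 and the charge on C3, all at the transition state.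

Now the alkene carbons. At the carbon that bears the varied group, the charge on C4 at the transition state of the methoxy member, 0.09 e, is more positive than that at the transition state of the trifluoromethyl member, -0.18 e. At the carbon that bears the cyano group, the charge on C1 at the transition state of the methoxy member, -0.28 e, is more negative than that at the transition state of the trifluoromethyl member, -0.22 e.

Each product is a six-membered carbon ring bridged by the oxygen between C3 and C6. The reaction energy in electronic energy between the separate, relaxed molecules of the two sides at ωB97M-V/def2-TZVP//B3LYP-D3(BJ)/def2-SVP in the gas phase for the methoxy member, -10.0 kcal/mol, is higher than that for the trifluoromethyl member, -19.7 kcal/mol. A second pair of barriers completes the energies: the barrier in electronic energy above the separated molecules at B3LYP-D3(BJ)/def2-SVP in the gas phase for the methoxy member, 22.9 kcal/mol, is higher than that for the trifluoromethyl member, 10.7 kcal/mol.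

How does the charge on C1 at the transition state go with the barrier in this pair?

In this pair the lower barrier in electronic energy above the separated molecules at ωB97M-V/def2-TZVP//B3LYP-D3(BJ)/def2-SVP in the gas phase goes with the less negative charge on C1 at the transition state.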